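`O=[N+]([O-])c1ccc([N:1]=[N+:3]=[N-:2])cc1.C[C:4]#[CH:7]>>C[c:4]1[n:1](-c2ccc([N+](=O)[O-])cc2)[n:3][n:2][cH:7]1`

`COc1ccc([N:1]=[N+:3]=[N-:2])cc1.C[C:4]#[CH:7]>>COc1ccc(-[n:1]2[n:3][n:2][cH:7][c:4]2C)cc1`

The pair shown is made of two reactions of a single class: from left to right as drawn, a 1,3-dipolar cycloaddition of an azide to an alkyne each time.

Propyne stands on the left-hand side of both the 4-nitrophenyl member and the 4-methoxyphenyl member, its triple bond running between C4, which carries the methyl group, and C7, which carries the hydrogen. Beside it stands an aryl azide each time, a chain of three nitrogens: N1 bonded to the benzene ring, N3 in the middle with a formal plus charge, N2 at the end with a formal minus charge.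

On the right-hand side, each member has a single molecule, a triazole, with a five-membered ring of N1, N3, N2, C7 and C4. Two bonds are new, N1-C4 and N2-C7, and they close the ring. Every pair of atoms linked on the left-hand side is still linked on the right-hand side. What is gone is the bonding as drawn on the left: the triple bond between C4 and C7 and the two double bonds of the nitrogen chain. C4-C7, N1-N3 and N3-N2 now stand as ring bonds, and the formal charges on N3 and N2 are absent.

One group separates the two reactions: the 4-nitrophenyl member has a nitro group where the 4-methoxyphenyl member has a methoxy group. It stands on the benzene ring, on the carbon opposite the one bonded to N1. That benzene ring sits on N1, an atom that takes a new bond. The changed group is on no atom whose bonds change and next to none, on either side of the reaction.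

What is compared throughout is the electronic reaction energy in the gas phase; reaction energies are ranked with their signs, the more negative being the lower, and not ranked at 1.0 kcal/mol or less apart; at neither level is a structure relaxed again: reactants and products stand as optimised at B3LYP-D3(BJ)/def2-SVP; for both members the reaction energy is taken between the separate, relaxed molecules of the two sides, right-hand side less left-hand side.

The reaction energies at B3LYP-D3(BJ)/def2-SVP are -68.4 kcal/mol (the 4-nitrophenyl member) and -70.2 kcal/mol (the 4-methoxyphenyl member); the difference comes to 1.8 kcal/mol, and the lower value belongs to the 4-methoxyphenyl member.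

The 4-nitrophenyl member's reaction energy at B3LYP-D3(BJ)/def2-TZVP amounts to -61.3 kcal/mol, the 4-methoxyphenyl member's to -63.2 kcal/mol; the difference comes to 1.9 kcal/mol, and the lower value belongs to the 4-methoxyphenyl member.

The 4-methoxyphenyl member's reaction energy less the 4-nitrophenyl member's equals the energy of an exchange on paper, in which the 4-methoxyphenyl member's reaction runs forwards and the 4-nitrophenyl member's backwards.

From B3LYP-D3(BJ)/def2-SVP to B3LYP-D3(BJ)/def2-TZVP, +7.1 kcal/mol is the shift of the 4-nitrophenyl member's reaction energy and +7.0 kcal/mol that of the 4-methoxyphenyl member's; that takes the difference from -1.8 kcal/mol to -1.9 kcal/mol: a change of 0.1 kcal/mol.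

For 420 pairs from 327 reactions of the class, a reaction energy shifts by 8.3 kcal/mol in the median, a difference by 0.5 kcal/mol (sizes only); eight in ten differences change by 0.9 kcal/mol at most; a lower member can be named at B3LYP-D3(BJ)/def2-SVP in 264 pairs: at B3LYP-D3(BJ)/def2-TZVP the same member is lower in 236, the other in none, and the call is too close in 28; that count includes this pair.

For a pair of the class that was not counted, take the difference as it stands at B3LYP-D3(BJ)/def2-SVP and use that value at B3LYP-D3(BJ)/def2-TZVP: eight pairs out of ten stay within 0.9 kcal/mol; of the 264 ranked pairs the ranking survives in 236; one reaction energy alone shifts by 8.3 kcal/mol in the median, at least double the 0.5 kcal/mol of a difference; whether either level is right in itself, these counts do not say.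

The rule, applied to this pair, misses by 0.1 kcal/mol, within the 0.9 kcal/mol allowed; and the 4-methoxyphenyl member keeps the lower reaction energy from B3LYP-D3(BJ)/def2-SVP to B3LYP-D3(BJ)/def2-TZVP.

How often such an estimate holds was counted on some computed cases of the class; for further cases it may hold less often.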